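The groups on the reacting atoms can be read off the drawing of the step, `C[c:8]1[n:6][n:7](-c2cccnc2)[c:3](=O)[o:2]1>>C[C:8]#[N+:6][N-:7]c1cccnc1.O=[C:3]=[O:2]`: a methyl group on C8, a pyridine ring on N7, and an exocyclic oxygen doubly bound to C3. The step drawn here, read from left to right, is a loss of carbon dioxide from a 1,3,4-oxadiazol-2(3H)-one to a nitrile imine. The reactant `C[c:8]1[n:6][n:7](-c2cccnc2)[c:3](=O)[o:2]1` is built on a five-membered ring of C8, N6, N7, C3 and O2, with O2 between C8 and C3 and with N6 between C8 and N7. The pyridine ring is joined to N7 through a carbon two bonds from its own nitrogen. Two bonds break, C8-O2 and N7-C3, and the five-membered ring opens into two molecules. C3 leaves with both oxygens as carbon dioxide, `O=[C:3]=[O:2]`. C3-O2 rises to a double bond there. The other product, `C[C:8]#[N+:6][N-:7]c1cccnc1`, is an open chain of C8, N6 and N7, with the methyl group at one end and the pyridine ring at the other. C8-N6 is drawn in it as a triple bond, N6 bears a formal positive charge and N7 a formal negative charge. One level serves throughout, B3LYP-D3(BJ)/def2-SVP, and the energies are electronic; each barrier stands above the reactant at its lowest located minimum; a solvent model enters by single points alone, on the geometries optimised in the gas phase. In a conductor-like polarizable continuum model of acetonitrile this step's barrier is 49.1 kcal/mol; in the SMD (solvation model based on density) continuum model of acetonitrile it is 49.3 kcal/mol: the change of model shifts the barrier by +0.2 kcal/mol. Across the 111 steps counted in this class, eight of ten shifts lie from +0.2 kcal/mol to +0.8 kcal/mol, around a median of +0.5 kcal/mol; this step is one of the counted; it lies at the lower edge of that span. Where a further step of this class comes in, the class's rule gives that step's barrier in the SMD model of acetonitrile as the one in the conductor-like model of acetonitrile plus 0.5 kcal/mol; the margin that goes with the estimate is 0.3 kcal/mol, the span's greatest distance from the median; the margin is on the shift alone, not on how true either model is; the margin of this class is larger than half of its median shift (0.3 kcal/mol against 0.5 kcal/mol): in eight of ten counted steps the barrier shifts the same way, by +0.2 kcal/mol at one end and +0.8 kcal/mol at the other. On the present step 49.1 kcal/mol plus 0.5 kcal/mol comes out at 49.6 kcal/mol, and the calculation in the SMD model of acetonitrile has 49.3 kcal/mol, and that leaves 0.3 kcal/mol, inside the margin; had nothing been added, only 0.2 kcal/mol would lie between the two: this step is served better without the rule.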